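`Fc1cccc(C[S@H+:3][SiH2-:4])c1`

Which bonds change in this step, and what sits at its reacting atoms? The sulfur S3 of `Fc1cccc(C[S@H+:3][SiH2-:4])c1` bears a benzyl group, the hydrogen H3 and the silicon Si4, and the product is `Fc1cccc(C[S:3][SiH3:4])c1`. The step drawn here, read from left to right, is a shift of a hydrogen from sulfur to silicon in the Lewis adduct of a silylene with a single thiol molecule, the second half of the insertion into the S-H bond, computed in the gas phase. The reactant carries a formal positive charge on S3 and a formal negative charge on Si4, and these two charged atoms are directly bonded. Si4 also bears two unnamed hydrogens and no other group. The benzyl group is attached to S3 through its methylene carbon, and its ring bears a fluorine meta to that methylene. As drawn, Si4-H3 forms and S3-H3 breaks. In the product, neither S3 nor Si4 has a formal charge. S3 is bonded to the methylene carbon and to Si4, and Si4 bears three hydrogens, the former H3 among them. Each barrier stands above the reactant at its lowest located minimum; the barriers told here are electronic energies, all at B3LYP-D3(BJ)/def2-SVP; every structure stays as optimised in the gas phase; a solvent model changes the energy alone. This step's barrier stands at 15.7 kcal/mol in the gas phase and at 18.1 kcal/mol in a conductor-like polarizable continuum model of toluene; the shift with the change of medium is +2.4 kcal/mol. With 141 steps of this class counted, this change of medium moves the barrier by +2.0 kcal/mol in the median; +1.5 kcal/mol to +2.4 kcal/mol covers eight of ten steps; this step belongs to those counted and lies at the upper edge of that span. For a further step that belongs to this class, to get the barrier in the conductor-like model of toluene, add 2.0 kcal/mol to the one in the gas phase, plus or minus 0.5 kcal/mol, the farthest that the span runs from its median; no error of a continuum model is in that margin, only the spread of the shift. Taking this step as the case, 15.7 kcal/mol plus 2.0 kcal/mol is 17.7 kcal/mol; the barrier computed in the conductor-like model of toluene is 18.1 kcal/mol, a distance of 0.4 kcal/mol, inside the margin; without the 2.0 kcal/mol of the rule the gap is 2.4 kcal/mol.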